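Begin with the groups on the reacting atoms. In the azide `FC(F)(F)c1ccc([N:2]=[N+:6]=[N-:8])cc1` the three nitrogens stand in a row: N2 carries the aryl ring, whose far position bears a trifluoromethyl group, N6 is the middle atom with the formal positive charge, and N8 is the terminal atom with the formal negative charge. In the alkene `N#C[CH:5]=[CH2:9]` the carbon C5 carries the cyano group and one hydrogen, while C9 is a plain methylene end.

Which bonds can be made? The two ends of the azide, N2 and N8, meet the two carbons of the alkene, and a ring of five atoms closes. There are two ways to pair the ends. On the substituted carbon at terminal nitrogen path, N2-C9 forms and N8-C5 forms, giving `N#C[C@@H:5]1[CH2:9][N:2](c2ccc(C(F)(F)F)cc2)[N:6]=[N:8]1`. On the substituted carbon at substituted nitrogen path, N2-C5 forms and N8-C9 forms, giving `N#C[C@H]1CN=NN1c1ccc(C(F)(F)F)cc1`. The ring atoms are the same in both products; what differs is whether the cyano group ends up beside the nitrogen with the aryl ring or beside the former terminal nitrogen.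

What would one expect from the structures alone? The forecaster reasoned that the cyano group would make the alkene the electron-poor partner, so that the filled orbital of the azide and the empty orbital of the alkene should matter most. It thought that the larger lobe of the former would lie on N2 and that of the latter on C9. The forecaster argued that pairing these two atoms should give the best match. It reasoned also that this pairing would keep the cyano group away from the aryl ring. The forecaster judged that the trifluoromethyl group would weaken the azide as a donor, so that the gap should stay small. The forecaster expected that the path forming N2-C9 and N8-C5 would have the lower barrier.

For the energies, what follows is electronic energy at ωB97M-V/def2-TZVP on geometries from B3LYP-D3(BJ)/def2-SVP in the gas phase wherever nothing else is named, with each barrier counted from the separated molecules. On the two barriers: the blind forecast that the substituted carbon at terminal nitrogen path would have the lower barrier does not hold: the barrier in electronic energy above the separated molecules at ωB97M-V/def2-TZVP//B3LYP-D3(BJ)/def2-SVP in the gas phase on the substituted carbon at substituted nitrogen path, 19.4 kcal/mol, and that on the substituted carbon at terminal nitrogen path, 18.7 kcal/mol, are about the same.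

How wide is the gap? In the calculation, the barrier in electronic energy above the separated molecules at ωB97M-V/def2-TZVP//B3LYP-D3(BJ)/def2-SVP in the gas phase of the substituted carbon at terminal nitrogen path and that of the substituted carbon at substituted nitrogen path lie 0.7 kcal/mol apart, which counts as about the same. At the level of the geometries themselves, the barrier in electronic energy above the separated molecules at B3LYP-D3(BJ)/def2-SVP in the gas phase on the substituted carbon at substituted nitrogen path, 13.3 kcal/mol, and that on the substituted carbon at terminal nitrogen path, 13.2 kcal/mol, are about the same.

Do the products tell the paths apart? As for the energy set free, the reaction energy in electronic energy between the separate, relaxed molecules of the two sides at ωB97M-V/def2-TZVP//B3LYP-D3(BJ)/def2-SVP in the gas phase on the substituted carbon at substituted nitrogen path, -25.5 kcal/mol, and that on the substituted carbon at terminal nitrogen path, -25.5 kcal/mol, are about the same.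

What do the saddle points look like? In each, the reacting atoms form a ring of five atoms. With the cyano-bearing carbon at the terminal nitrogen, N2-C9 at the transition state of the substituted carbon at terminal nitrogen path, 2.03 Å, is shorter than N8-C5, 2.21 Å. With the other pairing, N2-C5 at the transition state of the substituted carbon at substituted nitrogen path, 2.19 Å, is longer than N8-C9, 1.99 Å.

How far have the new bonds come? Here bond orders are Wiberg bond orders in the IAO basis, at B3LYP-D3(BJ)/def2-SVP. On the one path, N2-C9 stands at 41% of its change in bond order at the transition state of the substituted carbon at terminal nitrogen path, and N8-C5 stands at 34% of its change in bond order. On the other, N2-C5 stands at 32% of its change in bond order at the transition state of the substituted carbon at substituted nitrogen path, and N8-C9 stands at 46% of its change in bond order. As to the place of the saddle point along the way, the transition state is early in both paths.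

Which pairing does the calculation name? On the barriers, the substituted carbon at terminal nitrogen path and the substituted carbon at substituted nitrogen path lie too close to name a winner.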